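The bond to be made in `N#C/[CH:8]=[CH:5]/[CH:7]=[CH:1]\[CH:3]=[CH2:9]>>N#C[C@H:8]1[CH2:9][CH:3]=[CH:1][CH:7]=[CH:5]1` is C9-C8, and the five bonds C3-C1, C7-C5, C9-C3, C1-C7 and C5-C8 change their order. As drawn, from left to right, this step is a 6 pi electrocyclic ring closure. Nothing is cut: every carbon-carbon link of the chain remains in the product. The reactant `[CH2:9]=[CH:3]/[CH:1]=[CH:7]\[CH:5]=[CH:8]\C#N` is an open chain of six carbon atoms, running C8, C5, C7, C1, C3, C9, with three double bonds alternating with two single bonds. The double bonds are C8-C5, C7-C1 and C3-C9; the single bonds between them are C5-C7 and C1-C3. C8 carries the cyano group and one hydrogen, and this group is the one substituent on the chain. C5, C7, C1 and C3 each carry one hydrogen, and C9 is a methylene end with two hydrogens. The middle double bond, C7-C1, is drawn cis, with C5 and C3 on the same side of it. The double bond C8-C5 is drawn trans, with the cyano group and C7 on opposite sides. C9-C8 forms between the two ends of the chain, the substituted end C8 and the unsubstituted end C9. C3-C1 rises to a double bond, and C7-C5 rises to a double bond. C9-C3 drops to a single bond, C1-C7 drops to a single bond, and C5-C8 drops to a single bond. The cyano group itself has no bond among those that change, and no hydrogen leaves its carbon. Reactant and product are isomers, one molecule giving one molecule. New in the product `N#C[C@@H:8]1[CH:5]=[CH:7][CH:1]=[CH:3][CH2:9]1` is a six-membered carbon ring, closed by C9-C8. C8 now bears the cyano group, one hydrogen and two ring neighbours, and it is a stereocentre, drawn with a single configuration; C9 is now a ring methylene. Both barriers count from the reactant at its lowest located minimum, at B3LYP-D3(BJ)/def2-SVP, with geometries and harmonic frequencies of that level, as an ideal gas at 298.15 K and 1 atm; in this class one molecule passes through the saddle point. A Gibbs free energy of activation adds to the electronic barrier the changes in zero-point energy, thermal enthalpy and, times minus the temperature, entropy. In electronic energy 28.6 kcal/mol, in free energy 29.2 kcal/mol: this reaction's correction comes to +0.6 kcal/mol. One molecule keeps its translation and nearly all its rotation: the entropy term alone comes to +1.5 kcal/mol. Over 173 counted reactions of the class: a median of +0.8 kcal/mol, 0.0 kcal/mol to +1.3 kcal/mol for four in five; here it lies inside that range. What to try on a further reaction of the class: add 0.8 kcal/mol, allow a margin of 0.8 kcal/mol; at least four cases in five stayed inside that. This reaction's own sum, 29.4 kcal/mol, misses the computed 29.2 kcal/mol by 0.2 kcal/mol: inside the margin.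

How often such an estimate holds was counted on some computed cases of the class; for further cases it may hold less often.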